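We write the step on the board: `O=C(c1cc(ccc1)CCc1cnc2n1nc[n:3]c2)O.[CH3:9][Br:5]>>[n+:3]1([CH3:9])cnn2c(c1)ncc2CCc1cccc(c1)C(O)=O.[Br-:5]`. The forecaster thought of a single backside displacement at the methyl carbon. It pictured N3 using its in-plane lone pair to attack C9 and expel bromide. It reasoned that two neutral partners would become a cation and an anion. It argued that only the attraction between the two developing ions would ease that charge separation. The forecaster concluded that this charge separation should make the climb hard and the transition state late. The forecaster judged N3 a weak nucleophile. It reasoned that the fused ring with its further nitrogens would be electron-poor and would lower the donor power of the lone pair. The forecaster expected a barrier above that of a good amine. It expected bromide to temper that as a decent leaving group. The forecaster assumed that the weak nucleophile and the need for charge separation would both give a late and loose transition state. It expected the carbon-bromine bond to be stretched there. It expected the bond from N3 to C9 to be substantially formed.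

Now we turn to the calculation. Two bonds change on the board: N3-C9 forms and C9-Br5 breaks. As drawn, the step is a displacement of halide from an alkyl halide by the ring nitrogen of a pyridine-type ring. The source of coordinates and energies is a neural network potential named OrbMol v2. For the energies of the step, barriers count from the complex of both partners, as gas-phase free energy (Grimme's treatment of low modes, at 298 K and 1 atm), if nothing else is said.

How high is the climb? The computation gives a 33.1 kcal/mol barrier. The blind forecast of 29.0 kcal/mol for the barrier turned out 4.1 kcal/mol too low. The path was traced from a single initial conformer.

How far have the two bonds come at the saddle point, and what do the two partners look like there? Wiberg bond orders and charges were taken from GFN2-xTB. We read an N3-C9 bond order of 0.44 in the transition structure beside a C9-Br5 bond order of 0.49. As for the partners, the substrate has given up charge at the transition state, and the bromomethane has taken up charge at the transition state. The three reacting atoms make an angle N3-C9-Br5 of 168° in the transition structure.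

We come to the lengths, and we take the new bond up on the board. The product picture has N3-C9 at 1.48 Å in the path's last minimum. The computed saddle point shows N3-C9 measuring 1.90 Å in the transition structure. The forecast of 2.02 Å for N3-C9 came out 0.12 Å too long.

Now the carbon-bromine bond. The reactant picture has a C9-Br5 length of 1.94 Å at the path's start. The saddle point shows C9-Br5 of length 2.52 Å in the transition structure. The forecast of 2.50 Å for C9-Br5 lay 0.02 Å too short. The potential aims to copy ωB97M-V/def2-TZVPD.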